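I start with what is drawn: `[cH:7]1[cH:1][cH:5][n:10][n:6][cH:2]1.C[Se][CH:9]=[CH2:3]>>C[Se][C@H:9]1[C@H:2]2[CH:7]=[CH:1][C@H:5]([N:10]=[N:6]2)[CH2:3]1`. The forecaster thought of the ring as an electron-poor diene, and it thought of the alkene as electron-rich. The step drawn here, read from left to right, is a Diels-Alder reaction of an azine with an alkene or allene. Partner A is `[cH:7]1[cH:1][cH:5][n:10][n:6][cH:2]1`, which bears C1, C2, C5, N6, C7 and N10, and partner B is `[CH2:3]=[CH:9][Se]C`, which bears C3 and C9.

I read the drawing before going on. Partner A is a ring of six atoms. Four are carbons and two are nitrogens, side by side. Walking round it I pass C7, C1, C5, N10, N6 and C2, and then I am back at C7. So C5 and C2 are the ring carbons that each touch a nitrogen. Partner B is an alkene of two carbons, C9 and C3. C9 carries the selenium, the selenium carries a methyl group, and C3 is a bare methylene end. Two new bonds form, C5-C3 and C2-C9. C3-C9 drops to a single bond. N10-N6 rises to a double bond. C7-C1 rises to a double bond too. C5-N10, N6-C2, C1-C5 and C7-C2 each drops to a single bond. That settles the bookkeeping.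

Now I follow the forecaster's line of thought, one step at a time. The forecaster judged the ring a poor diene. The forecaster reasoned that the selenium on C9 would act as a donor. The forecaster thought that donor moderately effective, and it thought an amino group stronger. The forecaster expected entropy loss to add to the barrier. Next comes the shape of the passage. The forecaster expected a concerted reaction, and it expected strong asynchrony. The forecaster reasoned that C3 would be the nucleophilic end of the alkene. The forecaster expected C5-C3 to form first and to be the shorter bond at the saddle point. The forecaster reasoned that C2-C9 would lag because the selenomethyl group would stabilise a partial positive charge at C9. That carbon should be reluctant to bond early. The forecaster pictured significant distortion of the ring on the way up. The forecaster judged the transition state central overall, with one bond advanced and the other barely started.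

That is everything I carry forward. I fix it and move on to the calculation, one item at a time.

I begin with the frontier orbitals of the two separate molecules. Partner A has the HOMO of partner A at -6.3 eV at B3LYP-D3(BJ)/def2-SVP and the LUMO of partner A at -1.6 eV at B3LYP-D3(BJ)/def2-SVP. Partner B has the HOMO of partner B at -5.7 eV at B3LYP-D3(BJ)/def2-SVP and the LUMO of partner B at -0.1 eV at B3LYP-D3(BJ)/def2-SVP. Which pairing of orbitals sits closer? The gap from the HOMO of partner B to the LUMO of partner A at B3LYP-D3(BJ)/def2-SVP, 4.1 eV, is smaller than the gap from the HOMO of partner A to the LUMO of partner B at B3LYP-D3(BJ)/def2-SVP, 6.3 eV.

I turn to energy. The setting, unless another is named: free energy (low modes after Grimme, 1 M), ωB97M-V/def2-TZVP//B3LYP-D3(BJ)/def2-SVP, the gas phase, with a barrier measured from the complex of the two partners. How high is the pass? The calculation gives a barrier of 33.2 kcal/mol at ωB97M-V/def2-TZVP//B3LYP-D3(BJ)/def2-SVP in the gas phase, in free energy (low modes after Grimme, 1 M), above the complex of the two partners. The blind forecast of 28.0 kcal/mol for the barrier in free energy (low modes after Grimme, 1 M) above the complex of the two partners at ωB97M-V/def2-TZVP//B3LYP-D3(BJ)/def2-SVP in the gas phase lies 5.2 kcal/mol under the calculated value. I note the two ends of the path as well, and here the calculation yields a reaction energy of -2.4 kcal/mol at ωB97M-V/def2-TZVP//B3LYP-D3(BJ)/def2-SVP in the gas phase, in free energy (low modes after Grimme, 1 M), between the minima at the two ends of the path. Along the path the bonds change in one stage.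

Now I stand at the saddle point and read the new bonds one at a time. I begin with the bond to the methylene end. The optimised structure has C5-C3 at 2.01 Å at the transition state. The forecast of 2.15 Å for C5-C3 is 0.14 Å longer than the calculated value and counts as a hit. The selenium side comes next. Here the structure has C2-C9 at 2.24 Å. The forecast of 2.75 Å for C2-C9 is 0.51 Å longer than the calculated value. I put the two side by side, and C5-C3 at the transition state, 2.01 Å, is shorter than C2-C9, 2.24 Å. Then I go to the end of the path, where I find C5-C3 at 1.56 Å at the product end of the path and C2-C9 at 1.56 Å.

Back at the saddle point, I want charge and bond order. I fix their meaning now. The charges are IAO charges and the bond orders are of Wiberg's kind, in the IAO basis, at B3LYP-D3(BJ)/def2-SVP. Partner B has given up 0.08 e of charge at the transition state, and partner A has taken up 0.08 e of charge at the transition state. I read the new bonds again, this time by order, and find a bond order of 0.49 for C5-C3 at the transition state and a bond order of 0.36 for C2-C9. On the nitrogen side of the ring I find a bond order of 1.18 for C5-N10, a bond order of 1.24 for N6-C2 and a bond order of 1.66 for N10-N6. On the carbon side I find a bond order of 1.20 for C1-C5, a bond order of 1.24 for C7-C2 and a bond order of 1.62 for C7-C1. The alkene has a bond order of 1.43 for C3-C9.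

One question is left: how far have the new bonds come? C5-C3 stands at 51% of its change in bond order, and C2-C9 stands at 38% of its change in bond order. On average the two forming bonds stand at 44% of their change in bond order, with a synchronicity of 0.85 at the transition state. The asynchrony is weaker than the forecaster expected, with C2-C9 more than barely started. The blind forecast that the transition state would be central holds: this is a central transition state.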